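`COC(=O)C[N+:1](=[CH2:6])[O-:5].N#C/[CH:2]=[CH:4]\C#N>>COC(=O)C[N:1]1[CH2:6][C@H:2](C#N)[C@H:4](C#N)[O:5]1`

`CC[N+:1](=[CH2:6])[O-:5].N#C/[CH:2]=[CH:4]\C#N>>CC[N:1]1[CH2:6][C@H:2](C#N)[C@H:4](C#N)[O:5]1`

One class holds both reactions shown: taken from left to right as drawn, either one is a 1,3-dipolar cycloaddition of a nitrone to an alkene.

Both the (methoxycarbonyl)methyl member and the ethyl member start from the same alkene, with a double bond between C2 and C4 and one cyano group on each of these two carbons. Its partner on the left-hand side is a nitrone: N1 bears a positive charge, has a double bond to the methylene carbon C6, and carries O5, which bears a negative charge. The right-hand side of each reaction is one molecule, a five-membered ring of N1, C6, C2, C4 and O5. That ring has two bonds that the left-hand side lacks: C6-C2 and O5-C4 are both new. C6-N1 drops to a single bond, C2-C4 drops to a single bond, and the charges on N1 and O5 are gone. The one group that changes stands on N1: a (methoxycarbonyl)methyl group in the (methoxycarbonyl)methyl member, an ethyl group in the ethyl member. On the left-hand side it sits directly on N1, an atom whose bonds change, and on the right-hand side it sits on N1 as well, now a ring atom between C6 and O5. In the (methoxycarbonyl)methyl group a methylene links N1 to the ester, which stands further off. In the ethyl group a methylene links N1 to a methyl end.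

At neither level is a structure relaxed again: reactants and products stand as optimised at B3LYP-D3(BJ)/def2-SVP; one definition serves both members: right-hand side less left-hand side, taken between the separate, relaxed molecules of the two sides; what is compared throughout is the electronic reaction energy in the gas phase; a difference of 1.0 kcal/mol or less is too close to call; above that, the lower reaction energy is the more negative or less positive one.

At M06-2X/def2-TZVP the (methoxycarbonyl)methyl member shows a reaction energy of -33.3 kcal/mol, the ethyl member one of -28.8 kcal/mol; the two differ by 4.5 kcal/mol, with the (methoxycarbonyl)methyl member the lower.

For the reaction energy at ωB97M-V/def2-TZVP the calculation returns -34.6 kcal/mol for the (methoxycarbonyl)methyl member and -30.4 kcal/mol for the ethyl member; the two differ by 4.2 kcal/mol, with the (methoxycarbonyl)methyl member the lower.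

The difference, the ethyl member's reaction energy less the (methoxycarbonyl)methyl member's, is itself a reaction energy: that of a formal exchange, the ethyl member's reaction run forwards and the (methoxycarbonyl)methyl member's run backwards.

The (methoxycarbonyl)methyl member's reaction energy shifts by -1.3 kcal/mol between M06-2X/def2-TZVP and ωB97M-V/def2-TZVP; the ethyl member's shifts by -1.6 kcal/mol; the difference between the two changes by 0.3 kcal/mol, from +4.5 kcal/mol to +4.2 kcal/mol.

From 643 reactions of this class 534 pairs were formed and counted: the median shift of a reaction energy is 1.7 kcal/mol in size, the median change of a difference 0.3 kcal/mol; eight in ten differences change by 0.6 kcal/mol or less; of 381 pairs with a lower member at M06-2X/def2-TZVP, that member is still the lower at ωB97M-V/def2-TZVP in 357, the other one in none, and the call is too close in 24; the pairs counted for the class include this pair.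

On a further pair from this class, take the difference as it stands at M06-2X/def2-TZVP and use that value at ωB97M-V/def2-TZVP: eight pairs out of ten stay within 0.6 kcal/mol; the lower member stays the lower in 357 of 381 pairs that can be ranked; a difference changes by 0.3 kcal/mol in the median, a reaction energy on its own shifts by 1.7 kcal/mol: at least twice as much; agreement between the two settings is counted; the accuracy of either level is a separate matter.

This pair's own difference changes by 0.3 kcal/mol between the two settings, within the rule's 0.6 kcal/mol; at M06-2X/def2-TZVP as at ωB97M-V/def2-TZVP, the lower reaction energy belongs to the (methoxycarbonyl)methyl member.

How often such an estimate holds was counted on some computed cases of the class; for further cases it may hold less often.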